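`C/[N:3]=[CH:6]/[O:5][CH:8]=O>>C[N:3]([CH:6]=[O:5])[CH:8]=O`

`COc1ccc([C:8](=O)[O:5]/[CH:6]=[N:3]/C)cc1>>COc1ccc([C:8](=O)[N:3](C)[CH:6]=[O:5])cc1`

As drawn, from left to right, either reaction is a Mumm rearrangement.

In the hydrogen member and the 4-methoxyphenyl member alike, the reacting core is the same chain of four heavy atoms: N3, C6, O5 and C8. N3 carries a methyl group and is double-bonded to C6, C6 carries a hydrogen and is single-bonded to O5, and O5 is joined to C8, the carbon of a carbonyl group. Each reactant is an imidate whose oxygen bears an acyl group. In both reactions N3-C8 forms and O5-C8 breaks, so the acyl group passes from oxygen to nitrogen. In the same chain, C6-O5 rises to a double bond and C6-N3 drops to a single bond. The one change between the members lies in the group on C8, an atom at which a bond forms and a bond breaks. In the hydrogen member that group is a hydrogen atom, which makes the acyl group a formyl group. In the 4-methoxyphenyl member it is a benzene ring attached directly to C8, with a methoxy group para to that attachment. Each product is an imide: N3 carries the methyl group, the formyl group made up of C6 and O5, and the carbonyl carbon C8.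

A barrier means, for both members, the height above the reactant at its lowest located minimum; all barriers here are electronic energies in the gas phase; one set of geometries, from B3LYP-D3(BJ)/def2-SVP, serves both levels; at 1.0 kcal/mol or less a gap counts as too close to call.

At B3LYP/def2-SVP the calculation gives 23.0 kcal/mol for the hydrogen member and 25.1 kcal/mol for the 4-methoxyphenyl member; the hydrogen member's is the lower by 2.1 kcal/mol.

For the hydrogen member the barrier at B3LYP-D3(BJ)/def2-SVP is 22.8 kcal/mol, for the 4-methoxyphenyl member it is 23.2 kcal/mol; the gap, 0.4 kcal/mol, is too close to call.

The barriers move by -0.2 kcal/mol for the hydrogen member and by -1.9 kcal/mol for the 4-methoxyphenyl member between B3LYP/def2-SVP and B3LYP-D3(BJ)/def2-SVP; taken as the 4-methoxyphenyl member's barrier less the hydrogen member's, the gap is +2.1 kcal/mol at B3LYP/def2-SVP and +0.4 kcal/mol at B3LYP-D3(BJ)/def2-SVP, a move of 1.7 kcal/mol.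

Among 136 counted pairs that 109 reactions of the class form, by size, the median move is 1.3 kcal/mol for a barrier and 0.6 kcal/mol for a gap, and eight gaps of ten move by 1.4 kcal/mol or less; counted over the 92 pairs whose gap is called at B3LYP/def2-SVP: the same order at B3LYP-D3(BJ)/def2-SVP in 67, the other order in none, too close to call in 25; the count takes in this pair too.

Turning to a further pair of the class, the gap at B3LYP-D3(BJ)/def2-SVP is estimated as the gap at B3LYP/def2-SVP, plus or minus 1.4 kcal/mol in eight cases of ten; a barrier by itself moves by 1.3 kcal/mol in the median, at least twice as far as a gap (0.6 kcal/mol); the 1.4 kcal/mol comes from the spread of the gaps' moves and says nothing of the error of either level.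

Worked on this pair: a move of 1.7 kcal/mol, beyond the allowance of 1.4 kcal/mol; the hydrogen member has the lower barrier at B3LYP/def2-SVP; at B3LYP-D3(BJ)/def2-SVP the two are too close to call.

How often such an estimate holds was counted on some computed cases of the class; for further cases it may hold less often.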